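A: The bonds in play are those of `C[N:6](C)[CH2:5][NH:9][CH:7](C)C>>C[N:6](C)[CH:7](C)C.[NH:9]=[CH2:5]`: C7-N6 forms, C7-N9 and C5-N6 break, and C5-N9 rises to a double bond.

B: Read that off the atoms for me. What does each nitrogen carry at the start?

A: N6 carries two methyl groups and C5. N9 is bonded to C5 and C7 and bears one hydrogen. C7 is the isopropyl carbon, with its two methyl groups and its own hydrogen.

B: And at the end?

A: C7 stands on N6, which gives `CC(C)N(C)C`, and C5 and N9 leave as `C=N`. One molecule goes in, two come out.

B: What shape do the reacting atoms take on the way?

A: At the saddle point, C5, N6, C7 and N9 form a ring of four atoms. The saddle point and the minima on both sides were optimised at B3LYP-D3(BJ)/def2-SVP, and every other level is a single point on those geometries.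

B: Then the open questions are plain. How far does the barrier differ when the level changes, and in which direction? How high does it stand at each level? And what of the reaction energy?

A: For the energies, the level is B3LYP-D3(BJ)/def2-SVP in the gas phase and the energies are given in electronic energy, unless something else is named; a barrier is counted from the minimum at the reactant end of the path. As computed, in electronic energy in the gas phase, the change from B3LYP-D3(BJ)/def2-SVP to M06-2X/def2-TZVP//B3LYP-D3(BJ)/def2-SVP raises the barrier, counted from the minimum at the reactant end of the path, by 4.5 kcal/mol.

B: And ωB97M-V/def2-TZVP?

A: The calculation finds that, in electronic energy in the gas phase, the change from B3LYP-D3(BJ)/def2-SVP to ωB97M-V/def2-TZVP//B3LYP-D3(BJ)/def2-SVP raises the barrier, counted from the minimum at the reactant end of the path, by 3.1 kcal/mol.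

B: Those are shifts. What are the barriers themselves, in that same order, beginning at the geometry's own level?

A: The calculation gives an 83.1 kcal/mol barrier in electronic energy above the minimum at the reactant end of the path at B3LYP-D3(BJ)/def2-SVP in the gas phase. Next comes an 87.7 kcal/mol barrier in electronic energy above the minimum at the reactant end of the path at M06-2X/def2-TZVP//B3LYP-D3(BJ)/def2-SVP in the gas phase. Then comes an 86.3 kcal/mol barrier in electronic energy above the minimum at the reactant end of the path at ωB97M-V/def2-TZVP//B3LYP-D3(BJ)/def2-SVP in the gas phase.

B: And the reaction energies, taken in the same order?

A: The computed values open with a reaction energy of 18.5 kcal/mol in electronic energy between the minima at the two ends of the path at B3LYP-D3(BJ)/def2-SVP in the gas phase. Next stands a reaction energy of 18.1 kcal/mol in electronic energy between the minima at the two ends of the path at M06-2X/def2-TZVP//B3LYP-D3(BJ)/def2-SVP in the gas phase. Third comes a reaction energy of 17.0 kcal/mol in electronic energy between the minima at the two ends of the path at ωB97M-V/def2-TZVP//B3LYP-D3(BJ)/def2-SVP in the gas phase.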